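`C[C:8]1=[C:4](c2ccco2)[CH2:6][C:7](=[O:5])[CH2:1]1`

Take C6-C7 and C1-C7 in `C[C:8]1=[C:4](c2ccco2)[CH2:6][C:7](=[O:5])[CH2:1]1>>C[C:8]([C:4](c1ccco1)=[CH2:6])=[CH2:1].[C-:7]#[O+:5]`: no bond has to be made between atoms that start apart, and these two have to break. As drawn, from left to right, this step is a cheletropic loss of carbon monoxide from a cyclic ketone to a diene.

What are you looking at on the left? A five-membered ring ketone. C7 is the carbonyl carbon, double-bonded to O5 and joined to two methylene carbons, C6 and C1. The ring closes through C4 and C8, which share a carbon-carbon double bond. What sits on those two atoms? C4 carries a furan ring, attached through the ring carbon next to the furan oxygen, and C8 carries a methyl group. And on the right? C7 and O5 make up carbon monoxide, drawn with a triple bond, the negative formal charge on C7 and the positive one on O5. The other product is an open chain running C1, C8, C4, C6. C4-C8 drops to a single bond. C6-C4 rises to a double bond, and so does C8-C1, which makes C6 and C1 the two methylene ends of the diene.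

A barrier is counted from the reactant at its lowest located minimum; every barrier here is an electronic energy at B3LYP-D3(BJ)/def2-SVP; no structure was relaxed in a solvent model: each such model acts on the gas-phase geometries as they are. For this step a barrier of 60.3 kcal/mol in a conductor-like polarizable continuum model of acetonitrile stands beside one of 62.2 kcal/mol in the SMD (solvation model based on density) continuum model of acetonitrile: a change of +1.9 kcal/mol. Among the steps counted for the class, 453 in all, the shifts centre on a median of +1.3 kcal/mol, with eight of ten inside +1.0 kcal/mol to +2.1 kcal/mol; this step, itself counted, lies within that span. Turning to a further step of this class, add 1.3 kcal/mol to its barrier in the conductor-like model of acetonitrile to estimate the one in the SMD model of acetonitrile, plus or minus 0.8 kcal/mol, the span's greatest distance from the median; the margin speaks of the shift alone and leaves open whether either model is right; the margin of this class is larger than half of its median shift (0.8 kcal/mol against 1.3 kcal/mol): in eight of ten counted steps the barrier shifts the same way, by +1.0 kcal/mol at one end and +2.1 kcal/mol at the other. On the present step 60.3 kcal/mol plus 1.3 kcal/mol comes out at 61.6 kcal/mol; in the SMD model of acetonitrile the calculation finds 62.2 kcal/mol; the two lie 0.6 kcal/mol apart, inside the margin; without the 1.3 kcal/mol of the rule the gap is 1.9 kcal/mol.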